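The bonds that have to be made and broken in this step are read off the labelled reaction `C[C@H]1[C@H](C=O)[C@@:1]2(c3ccccc3)[N:8]=[CH:7][C@@H:6]1[N:5]=[N:9]2>>C[C@H]1[C@H](C=O)[C:1](c2ccccc2)=[N:8][CH:7]=[CH:6]1.[N:5]#[N:9]`. The step drawn here, read from left to right, is a retro-Diels-Alder loss of dinitrogen from the bridged adduct of an azine and an alkene or allene. The reactant is a single bicyclic molecule with C1 and C6 as bridgeheads, joined by three bridges of two atoms each. One bridge is the pair N9 and N5, double-bonded to each other, with N9 on C1 and N5 on C6. A further bridge is the pair N8 and C7, also double-bonded, with N8 on C1 and C7 on C6. The third bridge consists of two saturated, unlabelled carbons: the one on C1 carries a formyl group and the one on C6 carries a methyl group. C1 also bears a phenyl group and no hydrogen, while C6 and C7 bear one hydrogen each. The atoms C1, N9, N5, C6, C7 and N8 make up a six-membered ring with two double bonds. Two bonds break, C1-N9 and N5-C6, and no new bond forms between separate atoms. N9 and N5 leave as dinitrogen, in which N9-N5 rises to a triple bond. The other product is a monocycle of six ring atoms, C1, N8, C7, C6 and the two saturated carbons. In this ring C1-N8 rises to a double bond, C7-N8 drops to a single bond, and C6-C7 rises to a double bond. The class here is one where one molecule passes through the saddle point; the barriers stand above the reactant at its lowest located minimum, and B3LYP-D3(BJ)/def2-SVP, gas phase, supplied energies, geometries and harmonic frequencies. The energy that vibrations keep at absolute zero, the zero-point energy, differs between starting point and saddle point: that difference is added to the electronic barrier. For this step the calculation gives 7.2 kcal/mol in electronic energy and 5.6 kcal/mol with zero-point energy: its correction is -1.6 kcal/mol. The median of the corrections over 562 counted steps of this class is -1.9 kcal/mol; between -2.0 kcal/mol and -1.7 kcal/mol lie four of five; the step told here lies over that range. The rule to carry over: electronic barrier less 1.9 kcal/mol gives the barrier with zero-point energy, within 0.2 kcal/mol for at least four in five counted steps. Tried on this step: 7.2 kcal/mol with 1.9 kcal/mol taken off comes to 5.3 kcal/mol; the calculation gives 5.6 kcal/mol: 0.3 kcal/mol off, outside the margin.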